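`FC(F)(F)[C:6]#[N+:2][O-:4].CC[C:8](C)=[CH2:9]>>CC[C@@:8]1(C)[O:4][N:2]=[C:6](C(F)(F)F)[CH2:9]1`

`[CH:6]#[N+:2][O-:4].CC[C:8](C)=[CH2:9]>>CC[C@@:8]1(C)[O:4][N:2]=[CH:6][CH2:9]1`

As drawn, from left to right, either reaction is a 1,3-dipolar cycloaddition of a nitrile oxide to an alkene.

The single change between the two structures sits on C6: the trifluoromethyl member has a trifluoromethyl group there, the hydrogen member a hydrogen atom. Everything else in the drawings is identical. The nitrile oxide is the chain C6, N2, O4, with a triple bond between C6 and N2, a formal positive charge on N2 and a formal negative charge on O4. The alkene partner is the same molecule in both reactions: C9 is a terminal methylene carbon, double-bonded to C8, and C8 carries a methyl group and an ethyl group. Two new bonds form, C6-C9 and O4-C8, joining the two ends of the nitrile oxide to the two alkene carbons. C9-C8 drops to a single bond, and C6-N2 goes from triple to double as drawn. No drawn bond breaks outright. The changed group sits directly on a reacting atom: C6 is the carbon that gains the bond to C9. Each product is a neutral five-membered ring running O4, N2, C6, C9, C8, with a double bond between N2 and C6 and a single bond between O4 and N2. C9 ends up as the ring methylene, and C8 as a ring carbon drawn with one configuration, still holding its methyl and ethyl groups. The trifluoromethyl member's product keeps its trifluoromethyl group on C6; the hydrogen member's product has a hydrogen atom there.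

Gaps of 1.0 kcal/mol or less are left uncalled; a barrier means, for both members, the height above the separated molecules; both kinds of energy are asked on one set of geometries, optimised at B3LYP-D3(BJ)/def2-SVP, with the harmonic frequencies from there; every barrier below is computed at B3LYP-D3(BJ)/def2-SVP in the gas phase; a free energy here means 298.15 K and an ideal gas at 1 atm for every molecule; at the saddle point the two molecules move as one: of two molecules' translation and rotation only one molecule's is left, and the free energy counts that loss where the electronic energy does not.

In electronic energy one finds a barrier of 5.2 kcal/mol for the trifluoromethyl member and of 9.5 kcal/mol for the hydrogen member, a gap of 4.3 kcal/mol with the trifluoromethyl member as the lower.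

The trifluoromethyl member's barrier stands at 17.3 kcal/mol and the hydrogen member's at 21.1 kcal/mol in free energy: the two lie 3.8 kcal/mol apart, and the trifluoromethyl member has the lower barrier.

From electronic energy to free energy the trifluoromethyl member's barrier moves by +12.1 kcal/mol and the hydrogen member's by +11.6 kcal/mol; the gap between the two, counted as the hydrogen member's barrier less the trifluoromethyl member's, changes from +4.3 kcal/mol to +3.8 kcal/mol, by 0.5 kcal/mol.

Over 781 counted pairs, made of 884 reactions of this class, the sizes of the moves have these medians: 13.0 kcal/mol for a barrier, 0.4 kcal/mol for a gap; for eight of ten gaps the move is 0.8 kcal/mol or less; of the 445 pairs whose gap is called in electronic energy, the order is kept in free energy by 367, turned round by none and too close to call for 78; this pair is among those counted.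

When a further pair of the class is taken up, carry the gap over from electronic energy to free energy unchanged and allow 0.8 kcal/mol, which covers eight cases of ten; a single barrier is another matter: its median move, 13.0 kcal/mol, is at least twice the gap's, 0.4 kcal/mol; these numbers leave aside how near the harmonic treatment comes to the truth.

Worked on this pair: a move of 0.5 kcal/mol, within the 0.8 kcal/mol that eight of ten keep; the pair's order holds: the trifluoromethyl member has the lower barrier in electronic energy and in free energy.

How often such an estimate holds was counted on some computed cases of the class; for further cases it may hold less often.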